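The propyl member is drawn as `CCC[C@@:8]1(CC)[CH2:7][C:1](=O)[O:9]1>>CCC[C:8](CC)=[CH2:7].O=[C:1]=[O:9]`, and the 3,5-difluorophenyl member as `CC[C@@:8]1(c2cc(F)cc(F)c2)[CH2:7][C:1](=O)[O:9]1>>CC[C:8](c1cc(F)cc(F)c1)=[CH2:7].O=[C:1]=[O:9]`. As drawn, from left to right, either reaction is a loss of carbon dioxide from a beta-lactone ([2+2] cycloreversion to an alkene).

The single change between the two structures is one substituent on C8: a propyl group in the propyl member, a 3,5-difluorophenyl group in the 3,5-difluorophenyl member. The propyl chain is joined to C8 through its terminal methylene carbon. The phenyl ring is joined to C8 through one ring carbon, and its two fluorine atoms stand on ring positions three and five, counted from that carbon. Each reactant contains a four-membered lactone ring. Around that ring, C8 is bonded to C7, C7 to C1, C1 to O9, and O9 back to C8. C1 carries the carbonyl oxygen, C7 is a methylene carbon, and C8 also carries an ethyl group, common to both members. Two ring bonds break, C7-C1 and C8-O9, and no new bond forms between atoms that were apart. C7-C8 rises to a double bond, and O9-C1 rises to a double bond. The varied group therefore stands directly on an atom that loses a bond, and it is the drawn structures' one difference at any reacting atom. C1, O9 and the carbonyl oxygen make up the carbon dioxide product in both members. The other product is an alkene, with C7 as its terminal methylene carbon and C8 bearing the ethyl group and the varied group.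

Each structure is the one optimised at B3LYP-D3(BJ)/def2-SVP, whatever the level of its energy; no lower barrier is named where the two lie within 1.0 kcal/mol; either member's barrier starts from the reactant at its lowest located minimum; all barriers here are electronic energies in the gas phase. The propyl member's barrier stands at 32.6 kcal/mol and the 3,5-difluorophenyl member's at 34.0 kcal/mol at B3LYP-D3(BJ)/def2-SVP; the propyl member's is the lower by 1.4 kcal/mol. The barriers at B3LYP-D3(BJ)/def2-TZVP are 29.4 kcal/mol for the propyl member and 30.1 kcal/mol for the 3,5-difluorophenyl member: 0.7 kcal/mol apart, and so too close to call. Set against B3LYP-D3(BJ)/def2-SVP, B3LYP-D3(BJ)/def2-TZVP moves the propyl member's barrier by -3.2 kcal/mol and the 3,5-difluorophenyl member's by -3.9 kcal/mol; the gap between the two, counted as the 3,5-difluorophenyl member's barrier less the propyl member's, changes from +1.4 kcal/mol to +0.7 kcal/mol, by 0.7 kcal/mol. With 196 pairs of 106 reactions of this class counted, a gap moves by 0.5 kcal/mol in the median where a barrier moves by 3.4 kcal/mol (sizes alone), and by 1.0 kcal/mol or less in eight pairs of ten; among the 151 pairs with a called gap at B3LYP-D3(BJ)/def2-SVP the order is the same at B3LYP-D3(BJ)/def2-TZVP for 140, the other way round for none and too close to call for 11; the count takes in this pair too. As for a further pair of this class, the gap at B3LYP-D3(BJ)/def2-SVP carries over to B3LYP-D3(BJ)/def2-TZVP as it is, within 1.0 kcal/mol in eight cases of ten; the barriers themselves move at least twice as far: 3.4 kcal/mol in the median against 0.5 kcal/mol; how true either level is lies outside these numbers. For this pair the gap's move is 0.7 kcal/mol: within the 1.0 kcal/mol that covers eight cases of ten; the propyl member has the lower barrier at B3LYP-D3(BJ)/def2-SVP; at B3LYP-D3(BJ)/def2-TZVP the two are too close to call.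

How often such an estimate holds was counted on some computed cases of the class; for further cases it may hold less often.

B3LYP-D3(BJ)/def2-TZVP puts the barriers too low: on the same geometries ωB97M-V/def2-TZVP gives 37.4 kcal/mol for the propyl member and 40.2 kcal/mol for the 3,5-difluorophenyl member. By those values the propyl member has the lower barrier.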